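Notes for myself on this one, drawn with its labels: `CN1[CH2:4][CH:8]=[C:2](c2ccoc2)[CH2:1]1>>Cn1[cH:4][cH:8][c:2](-c2ccoc2)[cH:1]1.[H][H]`.

The bonds to make and break: H4-H1 forms, H4-C4 breaks, C1-H1 breaks. That is one new bond and two lost ones, and all three involve the same two hydrogens, H4 and H1. The reactant is `CN1CC=C(c2ccoc2)C1`, and the products are `Cn1ccc(-c2ccoc2)c1` and `[H][H]`.

As drawn, from left to right, this step is a loss of dihydrogen from a five-membered ring (a 1,4-elimination across the ring).

Now the ring itself. In the reactant it has five atoms: going round, the nitrogen, C4, C8, C2 and C1, and C1 is bonded back to the nitrogen. C4 and C1 are the two ring carbons bonded to nitrogen, and each is a methylene carbon with two hydrogens as drawn. C4 gives up H4 and keeps its other hydrogen. C1 gives up H1 and keeps its other hydrogen. Between them lie C8 and C2, joined by the one double bond of the ring.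

The rest of the bookkeeping, as drawn: C4-C8 rises to a double bond, C2-C1 rises to a double bond, and C8-C2 drops to a single bond. The ring that comes out is a pyrrole ring, and each of its carbons carries one hydrogen, except C2.

What sits around the reacting atoms: the nitrogen bears a methyl group, and it is the direct neighbour of both C4 and C1. C2 bears a furan ring, joined through a furan carbon that has no bond to the furan oxygen. C8 carries one hydrogen and no group. So the two carbons that give up hydrogen differ in one respect as drawn: C1 has the furan-bearing C2 beside it, and C4 has C8 beside it. The methyl group and the furan ring come through from reactant to product as they were drawn.

How far a bond has come means the share that it has made of its change in Wiberg bond order between the path's two ends; energies are electronic, at B3LYP-D3(BJ)/def2-SVP, in the gas phase, counted from the minimum at the reactant end of the path. The step has a barrier of 45.8 kcal/mol and a reaction energy of +3.1 kcal/mol. The saddle point has H4-H1 at 1.12 Å (bond order 0.39), H4-C4 at 1.51 Å (bond order 0.47) and C1-H1 at 1.49 Å (bond order 0.49). 45%: so far, on the mean, the three forming and breaking bonds have come at the saddle point; over 128 steps of the class, computed alike, the median is 47%, and the middle eight tenths run from 45% to 55%: this step lies at the lower edge of that span, within a point of its end. Up to a reaction energy of +10.1 kcal/mol, their median, these steps make up the less uphill half, with saddle points at a median of 45%; the other half at 48%: in this class the bonds have come less far at the saddle points of the less uphill steps; this step is of the less uphill half. Three classes, computed alike and ordered by their median reaction energies, each with that median and, behind it, the median of how far the bonds have come at its saddle points: a 1,3-dipolar cycloaddition of a nitrile sulfide to an alkene, 410 steps: -33.6 kcal/mol, 27%; a hetero-Diels-Alder reaction of a heterodiene with an alkene, 165 steps: -29.0 kcal/mol, 35%; this step's class, 128 steps: +10.1 kcal/mol, 47%. On a next step of this step's class allow for 8 points to either side of the class's median: eight of ten or more of its steps lie within that; less far the less uphill that next step is. At the more reliable ωB97M-V/def2-TZVP the median reaction energy for the 1,3-dipolar cycloaddition of a nitrile sulfide to an alkene would be about -44 kcal/mol in place of -33.6 kcal/mol.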